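Problem. Take the rearrangement `[H]/[N:6]=[C:3](\C#N)[O:7][CH2:2]C>>C[CH2:2][NH:6][C:3](C#N)=[O:7]`, in which the ethyl group changes its place of attachment within one molecule. How high is the barrier above the reactant, and what are the C2-N6 and C2-O7 distances at the transition state? The answer is wanted in the following convention. The data set of Grambow, Pattanaik and Green gives the saddle point and the energies at B97-D3/def2-mSVP: electronic energies in the gas phase, each side as the set optimised it. Ours, at B3LYP-D3(BJ)/def2-SVP on the set's geometries, are the bond orders (Wiberg, IAO basis), the IAO charges and any energy named at that level. The set checked that the motion of the imaginary mode fits the bonds that change, and it reports no path followed down from the saddle point.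

Solution. Read the structures. In the reactant, C3 carries a cyano group, a double bond to N6 and a single bond to O7, and O7 holds the methylene carbon C2 of the ethyl group. In the product, C2 sits on N6, and C3 is doubly bonded to O7. So C2-N6 forms and C2-O7 breaks. O7-C3 rises to a double bond, and C3-N6 drops to a single bond. The reacting atoms C2, O7, C3 and N6 form a ring of four atoms at the transition state.

How distant is C2 from its two partners in that ring? The optimised saddle point has lengths of 2.27 Å for C2-N6 and 2.20 Å for C2-O7 at the transition state. For reference, there is a C2-O7 distance of 1.46 Å in the reactant, and a C2-N6 distance of 1.46 Å in the product.

Which of the two bonds has come further? On the bond orders: C2-O7 stands at 63% of its change in bond order at the transition state, and C2-N6 stands at 36% of its change in bond order.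

How high is the climb? The calculation gives a 44.1 kcal/mol barrier above the reactant. What does the step return overall? Computed, it is a -17.8 kcal/mol reaction energy. The way back has a reverse barrier above the product that comes to 61.9 kcal/mol.

In short: a barrier of 44.1 kcal/mol above the reactant at B97-D3/def2-mSVP; C2-N6 at 2.27 Å and C2-O7 at 2.20 Å at the transition state.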